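What do we mean by the barrier of this step, and how high is it?

Start with the groups as drawn in `CS[C:9](=[S:1])[O:3][CH2:5][CH2:7]C1CCC1>>CS[C:9]([SH:1])=[O:3].C1CC([CH:7]=[CH2:5])C1`. C9 carries a methylthio group, a double bond to S1 and a single bond to O3. O3 leads on to the methylene carbon C5. Next to C5 stands C7, which bears H7 and a cyclobutyl ring. Now read across the arrow. H7-S1 forms, H7-C7 breaks and C5-O3 breaks. C7-C5 rises to a double bond, O3-C9 rises to a double bond and C9-S1 drops to a single bond. At the transition state the reacting atoms form a ring of six atoms.

The step drawn here, read from left to right, is a Chugaev elimination.

From these structures one would expect a cyclic transfer of H7 to S1. The forecaster reasoned that the thiocarbonyl sulfur would act as a soft, accessible base and that the carbon-oxygen bond at C5 would be comparatively weak. Those features should put the barrier under that of acetate pyrolysis. It expected the primary carbon C5 and the monosubstituted alkene to push the barrier somewhat above those of secondary or tertiary cases. The forecaster assumed that the cyclobutyl ring would stay a spectator. For the reaction energy, the forecaster argued that trading the thiocarbonyl for a strong carbonyl would supply the main driving force. The step should therefore run downhill in electronic energy.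

Any barrier needs a convention, so let us fix one: the level is ωB97M-V/def2-TZVP//B3LYP-D3(BJ)/def2-SVP in the gas phase and the energies are given in electronic energy, unless something else is named; a barrier is counted from the reactant at its lowest located minimum. On that footing the calculation arrives at a barrier of 45.6 kcal/mol in electronic energy above the reactant at its lowest located minimum at ωB97M-V/def2-TZVP//B3LYP-D3(BJ)/def2-SVP in the gas phase. The blind forecast of 33.0 kcal/mol for the barrier in electronic energy above the reactant at its lowest located minimum at ωB97M-V/def2-TZVP//B3LYP-D3(BJ)/def2-SVP in the gas phase lies 12.6 kcal/mol under the calculated value.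

You may ask where else the count could begin. The minimum at the reactant end of the path is a starting point of its own. Counted from there, the step has a barrier of 45.6 kcal/mol in electronic energy above the minimum at the reactant end of the path at ωB97M-V/def2-TZVP//B3LYP-D3(BJ)/def2-SVP in the gas phase.

Now keep the geometries and vary only the method of the energy. With the saddle point and the minima on both sides kept as optimised at B3LYP-D3(BJ)/def2-SVP, the barrier in electronic energy above the reactant at its lowest located minimum in the gas phase comes to 38.8 kcal/mol at B3LYP-D3(BJ)/def2-SVP, 38.1 kcal/mol at B3LYP-D3(BJ)/def2-TZVP, 48.9 kcal/mol at M06-2X/6-31G(d), 43.5 kcal/mol at ωB97X-D/6-311+G(d,p) and 45.6 kcal/mol at ωB97M-V/def2-TZVP. Let us take the comparisons with the geometry's own level one at a time. With the functional kept, set against B3LYP-D3(BJ)/def2-SVP, B3LYP-D3(BJ)/def2-TZVP//B3LYP-D3(BJ)/def2-SVP moves the barrier, counted from the reactant at its lowest located minimum, by 0.7 kcal/mol, which counts as about the same, both in electronic energy in the gas phase. The next comparison brings in a range-separated functional: set against B3LYP-D3(BJ)/def2-SVP, ωB97X-D/6-311+G(d,p)//B3LYP-D3(BJ)/def2-SVP raises the barrier, counted from the reactant at its lowest located minimum, by 4.7 kcal/mol, both in electronic energy in the gas phase. The third concerns a small basis with another functional: set against B3LYP-D3(BJ)/def2-SVP, M06-2X/6-31G(d)//B3LYP-D3(BJ)/def2-SVP raises the barrier, counted from the reactant at its lowest located minimum, by 10.1 kcal/mol, both in electronic energy in the gas phase.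

Finally, where does the step lead? The path has an 8.3 kcal/mol reaction energy in electronic energy between the minima at the two ends of the path at B3LYP-D3(BJ)/def2-SVP in the gas phase. The step carries an 8.5 kcal/mol reaction energy in electronic energy between the minima at the two ends of the path at ωB97M-V/def2-TZVP//B3LYP-D3(BJ)/def2-SVP in the gas phase. The calculation adds a 12.2 kcal/mol reaction energy in electronic energy between the separate, relaxed molecules of the two sides at ωB97M-V/def2-TZVP//B3LYP-D3(BJ)/def2-SVP in the gas phase. The blind forecast of -9.0 kcal/mol for the reaction energy in electronic energy between the separate, relaxed molecules of the two sides at ωB97M-V/def2-TZVP//B3LYP-D3(BJ)/def2-SVP in the gas phase lies 21.2 kcal/mol under the calculated value.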